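What stands on each side of the step `C[C@@H:5]([CH3:7])[Se@@:2](c1ccc(F)cc1)=[O:8]>>C[CH:5]=[CH2:7].Fc1ccc([Se:2][OH:8])cc1`, and which bonds between which named atoms are new or gone? On the left, in `CC(C)[Se@](=O)c1ccc(F)cc1`, Se2 carries three groups: O8, drawn with a double bond, a para-fluorophenyl ring, and an isopropyl group bound through C5. C5, next to selenium, bears one hydrogen, an unlabelled methyl group and C7. C7 is the other methyl carbon of the isopropyl group, and H7 is one of its three hydrogens.

The step drawn here, read from left to right, is a selenoxide syn elimination.

The right side holds two separate molecules. One is propene, `[CH2:7]=[CH:5]C`, in which C5 bears one hydrogen and the methyl group, and C7 bears two hydrogens. The other is `[OH:8][Se:2]c1ccc(F)cc1`, in which Se2 carries the para-fluorophenyl ring and a hydroxyl group made of O8 and the former H7. H7 passes from C7 to O8: H7-C7 breaks and H7-O8 forms. C5 leaves selenium as C5-Se2 breaks. C7-C5 rises to a double bond, and Se2-O8 drops to a single bond.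

The geometries come from B3LYP-D3(BJ)/def2-SVP and stay the same at both levels; by reaction energy is meant the difference between the separate, relaxed molecules of the two sides; the comparison is of electronic energies in the gas phase. At B3LYP/def2-SVP this step's reaction energy is -3.2 kcal/mol; at B3LYP-D3(BJ)/def2-SVP it is 5.1 kcal/mol: a shift of +8.3 kcal/mol; so the reaction energy changes sign with the level. Within the class, over 99 counted steps, the median shift is +8.2 kcal/mol, with eight of ten between +6.4 kcal/mol and +11.7 kcal/mol; this step is among those counted and lies inside that span. For a further step of this class, the class's rule gives that step's reaction energy at B3LYP-D3(BJ)/def2-SVP as the one at B3LYP/def2-SVP plus 8.2 kcal/mol, allowing 3.5 kcal/mol, that span's farthest reach from its median; the margin tells how well the one level can stand in for the other in this class, not how accurate either is. Applied to this step, the rule turns -3.2 kcal/mol into 5.0 kcal/mol (plus 8.2 kcal/mol), where B3LYP-D3(BJ)/def2-SVP gives 5.1 kcal/mol, 0.1 kcal/mol away, inside the margin.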